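`C/C(=C\C(=O)[C@H](C)CCC[C@]1(C)OC[C@]2([C:6](=O)[O-:5])CC[C@H]1O2)C(C)C.C[CH2:4][Br:8]`

Two bonds carry this step, O5-C4 and C4-Br8, and the drawn reaction shows where they lie: `C/C(=C\C(=O)[C@H](C)CCC[C@]1(C)OC[C@]2([C:6](=O)[O-:5])CC[C@H]1O2)C(C)C.C[CH2:4][Br:8]>>C/C(=C\C(=O)[C@H](C)CCC[C@]1(C)OC[C@]2([C:6](=O)[O:5][CH2:4]C)CC[C@H]1O2)C(C)C.[Br-:8]`. O5-C4 forms and C4-Br8 breaks. The step is a substitution of halide by a carboxylate.

Which groups sit on the reacting atoms? O5 is an oxygen of the carboxylate in the substrate, bonded to C6 and bearing the negative charge as drawn. C6 stands on a ring carbon that also carries a ring oxygen. C4 is the methylene carbon of the bromoethane, bonded to Br8 and to a methyl group.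

How long are the two bonds at the transition state? The bromoethane has C4-Br8 measuring 1.98 Å at the reactant end of the path. The optimised transition state has O5-C4 measuring 2.06 Å and C4-Br8 at 2.47 Å at the transition state. In the ester group on the right-hand side, O5 is bonded to C4, with O5-C4 at 1.44 Å at the product end of the path.

What angle do O5, C4 and Br8 make? The computation returns an angle O5-C4-Br8 of 163° at the saddle.

Here, Wiberg bond orders and charges were computed with GFN2-xTB. What are the bond orders of the two changing bonds at the transition state? The structure has O5-C4 with a bond order of 0.30 at the transition state and C4-Br8 with a bond order of 0.52.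

What of C6-O5, which joins O5 to the carboxylate carbon? The same structure has C6-O5 with a bond order of 1.39.

In which direction does charge move between the two partners? The substrate has given up charge at the transition state, and the bromoethane has taken up charge at the transition state.

How high is the barrier? Barriers start from the isolated molecules, as gas-phase free energy (298 K and 1 atm, low modes treated after Grimme), unless said otherwise. Both geometries and energies were produced by OrbMol v2, which is a neural network potential. For this displacement, the calculation gives a barrier of 14.6 kcal/mol. The path was traced from one initial conformer.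

Where does the step end? For the ester and the bromide, the computed result is a reaction energy of -5.5 kcal/mol, between the separate, relaxed molecules of the two sides. The potential mimics ωB97M-V with def2-TZVPD.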